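`C/[C:4](=[N:2]\C1CC1)[N-:8][N+:3]#[C:6]c1ccc(Cl)cc1`

A methyl group sits on C4, a cyclopropyl group on N2 and a para-chlorophenyl group on C6 in the step `C/[C:4](=[N:2]\C1CC1)[N-:8][N+:3]#[C:6]c1ccc(Cl)cc1>>C[c:4]1[n:2](C2CC2)[c:6](-c2ccc(Cl)cc2)[n:3][n:8]1`. As drawn, from left to right, this step is a ring closure of an N-imidoyl nitrile imine to a 4H-1,2,4-triazole.

What does the reactant look like? It is an open chain of five atoms, running N2, C4, N8, N3, C6. A double bond joins N2 to C4, and a single bond joins C4 to N8. N8 carries a formal negative charge, N3 carries a formal positive charge, and a triple bond joins N3 to C6.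

Which atoms are joined? The two ends of the chain meet: the new bond C6-N2 forms between the carbon bearing the aryl ring and the nitrogen bearing the cyclopropyl group.

Which bonds of the chain change with it? C4-N2 drops to a single bond. N8-C4 rises to a double bond. C6-N3, a triple bond in the reactant, is a double bond in the product.

What is new in the product? It has a five-membered ring closed by C6-N2, and it carries no formal charge. N2 now bears three single bonds, to C4, to C6 and to the cyclopropyl group.

Gas phase, electronic energies, barriers from the reactant at its lowest located minimum; the geometries come from B3LYP-D3(BJ)/def2-SVP. From B3LYP-D3(BJ)/def2-SVP to ωB97M-V/def2-TZVP this step's barrier goes from 5.0 kcal/mol to 4.2 kcal/mol: by -0.8 kcal/mol. The moves of 65 steps computed alike in its class have the median -1.1 kcal/mol; eight of ten are found in the span from -1.8 kcal/mol to -0.8 kcal/mol: this step lies at the upper edge of that span. For a next step computed alike expect the barrier at ωB97M-V/def2-TZVP within 0.7 kcal/mol of its barrier at B3LYP-D3(BJ)/def2-SVP plus the class's median: eight of ten or more of the steps counted came within the allowance. This step's own barriers, 5.0 kcal/mol at B3LYP-D3(BJ)/def2-SVP and 4.2 kcal/mol at ωB97M-V/def2-TZVP, differ by 0.8 kcal/mol; the sum comes to 3.9 kcal/mol with the median, 0.3 kcal/mol away: within the allowance. This step does not belong to the 65 steps counted.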